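`CC[S@:1]([CH2:6][CH3:3])=[N:9]S(=O)(=O)c1ccccc1`

The sulfur atom S1 carries two ethyl groups and a double bond to N9, and N9 in turn carries a benzenesulfonyl group. In one of the ethyl groups the atoms are labelled: the methylene carbon C6 stands on S1, the methyl carbon C3 stands on C6, and H3 is one of the hydrogens of C3. The reaction as drawn is `CC[S@:1]([CH2:6][CH3:3])=[N:9]S(=O)(=O)c1ccccc1>>[CH2:3]=[CH2:6].CC[S:1][NH:9]S(=O)(=O)c1ccccc1`. Reading one side against the other, H3-N9 forms, while H3-C3 and C6-S1 break, S1-N9 drops to a single bond, and C3-C6 rises to a double bond. The second ethyl group and the phenyl ring stand unchanged on both sides. As drawn, from left to right, this step is a syn elimination of a sulfilimine over five centres, the nitrogen taking the beta hydrogen, giving an alkene and a sulfenamide.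

The saddle point of this step and the minima on both sides were optimised at B3LYP-D3(BJ)/def2-SVP in gas phase, and every other level here is a single point on those geometries. Two questions stand open. How far does the barrier of this one saddle point differ from level to level? And what becomes of the reaction energy between the separate molecules? Here the level is B3LYP-D3(BJ)/def2-SVP in the gas phase, energies are told in electronic energy and a barrier is measured from the reactant at its lowest located minimum, save where something else is named.

The first change touches the basis set alone, and in electronic energy in the gas phase, the change from B3LYP-D3(BJ)/def2-SVP to B3LYP-D3(BJ)/def2-TZVP//B3LYP-D3(BJ)/def2-SVP raises the barrier, counted from the reactant at its lowest located minimum, by 5.6 kcal/mol. The next pair of levels brings another functional, each with its own basis set. With the first of the pair, in electronic energy in the gas phase, the change from B3LYP-D3(BJ)/def2-SVP to M06-2X/6-311+G(d,p)//B3LYP-D3(BJ)/def2-SVP raises the barrier, counted from the reactant at its lowest located minimum, by 5.9 kcal/mol. With the second, in electronic energy in the gas phase, the change from B3LYP-D3(BJ)/def2-SVP to M06-2X/def2-TZVP//B3LYP-D3(BJ)/def2-SVP raises the barrier, counted from the reactant at its lowest located minimum, by 10.7 kcal/mol. A further pair names a third functional. The basis set that opened the previous pair comes again, and in electronic energy in the gas phase, the change from B3LYP-D3(BJ)/def2-SVP to ωB97X-D/6-311+G(d,p)//B3LYP-D3(BJ)/def2-SVP raises the barrier, counted from the reactant at its lowest located minimum, by 6.1 kcal/mol. The basis set of the geometry's own level then returns, and in electronic energy in the gas phase, the change from B3LYP-D3(BJ)/def2-SVP to ωB97X-D/def2-SVP//B3LYP-D3(BJ)/def2-SVP raises the barrier, counted from the reactant at its lowest located minimum, by 5.0 kcal/mol.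

Now the barriers themselves, in the same order. At the head of the series stands a barrier that comes to 23.1 kcal/mol in electronic energy above the reactant at its lowest located minimum at B3LYP-D3(BJ)/def2-SVP in the gas phase. The change of basis set leaves a barrier that comes to 28.7 kcal/mol in electronic energy above the reactant at its lowest located minimum at B3LYP-D3(BJ)/def2-TZVP//B3LYP-D3(BJ)/def2-SVP in the gas phase. The next pair opens with a barrier that comes to 29.0 kcal/mol in electronic energy above the reactant at its lowest located minimum at M06-2X/6-311+G(d,p)//B3LYP-D3(BJ)/def2-SVP in the gas phase. Its second entry is a barrier that comes to 33.8 kcal/mol in electronic energy above the reactant at its lowest located minimum at M06-2X/def2-TZVP//B3LYP-D3(BJ)/def2-SVP in the gas phase. The closing pair begins with a barrier that comes to 29.2 kcal/mol in electronic energy above the reactant at its lowest located minimum at ωB97X-D/6-311+G(d,p)//B3LYP-D3(BJ)/def2-SVP in the gas phase. Its second entry is a barrier that comes to 28.1 kcal/mol in electronic energy above the reactant at its lowest located minimum at ωB97X-D/def2-SVP//B3LYP-D3(BJ)/def2-SVP in the gas phase.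

Now the reaction energies, again in that order. The series opens with a 1.5 kcal/mol reaction energy in electronic energy between the separate, relaxed molecules of the two sides at B3LYP-D3(BJ)/def2-SVP in the gas phase. The change of basis set leaves a 6.3 kcal/mol reaction energy in electronic energy between the separate, relaxed molecules of the two sides at B3LYP-D3(BJ)/def2-TZVP//B3LYP-D3(BJ)/def2-SVP in the gas phase. Then comes a 0.7 kcal/mol reaction energy in electronic energy between the separate, relaxed molecules of the two sides at M06-2X/6-311+G(d,p)//B3LYP-D3(BJ)/def2-SVP in the gas phase. Its partner entry is a 6.3 kcal/mol reaction energy in electronic energy between the separate, relaxed molecules of the two sides at M06-2X/def2-TZVP//B3LYP-D3(BJ)/def2-SVP in the gas phase. The closing pair begins with a 0.9 kcal/mol reaction energy in electronic energy between the separate, relaxed molecules of the two sides at ωB97X-D/6-311+G(d,p)//B3LYP-D3(BJ)/def2-SVP in the gas phase. The series ends with a 1.4 kcal/mol reaction energy in electronic energy between the separate, relaxed molecules of the two sides at ωB97X-D/def2-SVP//B3LYP-D3(BJ)/def2-SVP in the gas phase.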